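Take the first structure as drawn: `N[C:10](=[O:1])[N+:9](O)([O-:11])[CH2:6][OH:3]`, or without labels `NC(=O)[N+]([O-])(O)CO`. N9 carries a formal positive charge and has four neighbours. These are the carbonyl carbon C10 of the carbamoyl group, a hydroxyl oxygen, the oxide oxygen O11 with its formal negative charge, and the carbon C6 of a hydroxymethyl group. What does the opening step change in this molecule? In step 1 C6-O11 forms and C6-N9 breaks. In the reactant C6 and O11 are both neighbours of N9. The hydroxymethyl group is held by the nitrogen on one side of the step and by the adjacent oxygen on the other.

The product is `NC(=O)N(O)OCO`, with labels `N[C:10](=[O:1])[N:9](O)[O:11][CH2:6][OH:3]`. Read it off the drawing: N9 has three neighbours and no formal charge. O11 is neutral and stands between N9 and C6. C6 is now a carbon between two oxygens, O11 and the hydroxyl oxygen O3. No ring has opened or closed, and the carbamoyl group and the hydroxyl group on nitrogen are drawn as before.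

Before any energy is quoted, one has to know what kind of energy it is and whose it is. The energies are electronic energies, without zero-point or thermal corrections; the level is B3LYP-D3/TZVP, the medium the gas phase; a barrier counts from the molecule before its step, optimised on its own. The RGD1 data set reports no path followed from any of these saddle points at a DFT level: it tied each to its reaction by a trained classifier; the energies, at B3LYP-D3/TZVP, are the set's; the bond orders and charges, at B3LYP-D3(BJ)/def2-SVP on its geometries, are ours.

How high, then, is the saddle point between these two pictures? The calculation finds a barrier of 54.3 kcal/mol for step 1. Which of the two sides lies below the other? The answer is a reaction energy of -8.6 kcal/mol for step 1. The way back has a reverse barrier of 62.9 kcal/mol for step 1.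

What does the saddle point itself look like? One carbon is held between two atoms, and the thing to know is the two distances. The optimised structure has lengths of 2.10 Å for C6-O11 and 2.03 Å for C6-N9 at the saddle point of step 1. Distances alone leave open how much bonding remains. A word on the measure: by bond order is meant the Wiberg bond order in the IAO basis, by charge the IAO charge, at B3LYP-D3(BJ)/def2-SVP on the data set's geometries. On that measure the carbon has a C6-O11 bond order of 0.26 at the saddle point of step 1 and a C6-N9 bond order of 0.29.

Before the labels are carried into the next entry, their standing has to be made clear. One atom, one label, from the first structure to the last: that is our bookkeeping. Among like atoms of a molecule the calculations do not say which one carries a label on.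

Now the second structure is the reactant. C6 bears H6 and the hydroxyl oxygen O3, which bears H3. Beyond O11 and N9 stands the carbonyl group of C10 and O1. What changes between this picture and the next? In step 2 C10-H6 and O1-H3 form and C6-H6 and O3-H3 break. Both hydrogens are on the hydroxymethyl group in the reactant and on the former carbamoyl group in the product. H6 is on carbon at each side, and H3 is on oxygen at each side.

The product is `NC(O)N(O)OC=O`, with labels `N[CH:10]([OH:1])[N:9](O)[O:11][CH:6]=[O:3]`. C6-O3 rises to a double bond, and C6 becomes the carbon of a formyl group on O11. C10-O1 drops to a single bond. C10 is a saturated carbon bearing the former H6, the hydroxyl group of O1 and the former H3, the amino group and N9.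

What shape does such a double transfer need at the top? At the transition state the reacting atoms form a ring of six atoms: C6, H6, C10, O1, H3 and O3. How high does it stand? The computed answer is a barrier of 57.9 kcal/mol for step 2. Between the step's two sides there is a reaction energy of 8.0 kcal/mol for step 2. The way back has a reverse barrier of 49.9 kcal/mol for step 2.

Two bonds to hydrogen form and two break. Where does each hydrogen sit in the one picture at the saddle point? The geometry shows lengths of 1.40 Å for C10-H6 and 1.11 Å for O1-H3 and 1.34 Å for C6-H6 and 1.35 Å for O3-H3 at the saddle point of step 2. In bond orders, H6 has a C10-H6 bond order of 0.41 and a C6-H6 bond order of 0.48. H3 has an O1-H3 bond order of 0.54 and an O3-H3 bond order of 0.32. And the two carbon-oxygen bonds of the ring? They show a C6-O3 bond order of 1.39 and a C10-O1 bond order of 1.22.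

With the last structure reached, what does the energy profile look like when the two steps are laid end to end? The numbers do not say that a molecule would take this road: the data set holds each step as an entry of its own, and the joining is ours: one entry's product is the next entry's reactant, and its energies in the two entries agree within 0.05 kcal/mol. One height is needed beforehand: the numbers show the product of step 1 lying 8.6 kcal/mol below the starting molecule. On the two barriers side by side: the largest barrier, 57.9 kcal/mol, is step 2's, and no rise to a later saddle point is larger: judged by electronic energy, step 2 is the slowest step of this chain. The slowest step of this chain is not its highest point: step 2 has the largest barrier, and the highest point is the saddle point of step 1. For the arithmetic: the saddle point of step 2 lies 49.3 kcal/mol above the starting molecule: the product of step 1 lies 8.6 kcal/mol below the starting molecule, and step 2's barrier of 57.9 kcal/mol comes on top of that. As to the last structure: this chain ends about level with the starting molecule: the two differ by 0.6 kcal/mol. And at the top: the highest point of this chain is the saddle point of step 1, 54.3 kcal/mol above the starting molecule.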